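Look at what sits on the reacting atoms in this step: `COC(=O)[C:3]1=[CH:2][C@H:9]2C[C@H](c3ccsc3)[C@@H:5]1[O:1][C:7]2=O>>COC(=O)[C:3]1=[CH:5][C@@H](c2ccsc2)C[CH:9]=[CH:2]1.O=[C:7]=[O:1]`. You have a six-membered carbon ring with a bridge across it. C3 carries the methyl ester group and is drawn double-bonded to C2, which holds one hydrogen. C2 is bonded to C9, and C3 is bonded to C5. C9 and C5 are the two bridgeheads. Each holds one hydrogen, and the bridge between them runs from C5 through O1 to C7 and on to C9. C7 also carries a carbonyl oxygen, so O1 and C7 belong to a lactone. The thienyl group sits on the ring carbon next to C5, and a methylene group links that carbon to C9.

The step drawn here, read from left to right, is a retro-Diels-Alder loss of carbon dioxide from the bicyclic adduct of a 2-pyrone and an alkene.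

What must happen? C5-O1 breaks and C9-C7 breaks, and O1 and C7 leave as `O=C=O`. The ring stays behind as `COC(=O)[C:3]1=[CH:5][C@@H](c2ccsc2)C[CH:9]=[CH:2]1`. C2-C3 drops to a single bond, while C3-C5, C9-C2 and O1-C7 each rise to a double bond.

What would you expect from these structures alone? The forecaster reasoned that the step would run in a single stage through one transition state. The forecaster reasoned that the carbon-carbon bond C9-C7 would be the stiffer of the two and would lag behind C5-O1. The forecaster argued that O1 could leave as C7 developed carbonyl character. The forecaster judged that the driving force would place the transition state roughly midway along the path. The forecaster guessed the height of the barrier from the loss of carbon dioxide and the ester conjugated with the new diene.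

Turn to the calculation. Energies are given in electronic energy at B3LYP-D3(BJ)/def2-SVP in the gas phase and a barrier is counted from the minimum at the reactant end of the path, unless something else is named. Bond orders are Wiberg bond orders in the IAO basis.

Keep your eye on C9-C7 and C5-O1. 4% into the stretch of the path in which the bonds change, the electronic energy at B3LYP-D3(BJ)/def2-SVP in the gas phase stands at 9.8 kcal/mol above the minimum at the reactant end of the path; C9-C7 is 1.54 Å long (bond order 0.91), C5-O1 is 1.63 Å long (0.80). Look again at C5-O1 and C9-C7. 49% into that stretch the energy stands at 32.3 kcal/mol; C9-C7 is 1.78 Å long (bond order 0.61), C5-O1 is 2.14 Å long (0.32). The point at 49% of that stretch is not the path's end: its energy stands 41.4 kcal/mol above the minimum at the product end of the path. The calculation gives a reaction energy of -9.1 kcal/mol at B3LYP-D3(BJ)/def2-SVP in the gas phase, in electronic energy, between the minima at the two ends of the path.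

How high is the climb? The computed climb comes to a barrier of 39.3 kcal/mol at ωB97M-V/def2-TZVP//B3LYP-D3(BJ)/def2-SVP in the gas phase, in electronic energy, above the minimum at the reactant end of the path. Beside it stands a barrier of 32.5 kcal/mol at B3LYP-D3(BJ)/def2-SVP in the gas phase, in electronic energy, above the minimum at the reactant end of the path. The blind forecast of 32.0 kcal/mol for the barrier in electronic energy above the minimum at the reactant end of the path at B3LYP-D3(BJ)/def2-SVP in the gas phase turned out 0.5 kcal/mol too low, which counts as a hit.

Where does the transition state lie? The transition state is reached at 53% of the stretch of the path in which the bonds change. The blind forecast that the transition state would be central holds: the two breaking bonds have made 56% of their change in bond order at the transition state, on average: by that measure (under 40% early, over 60% late) it is central; where it lies on the way, in per cent of the stretch, is another measure.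

Do the two breaking bonds change together or one after the other? The blind forecast that C5-O1 would change before C9-C7 along the path holds: along the path C9-C7 lags behind C5-O1. C5-O1 is half changed at 39% of the stretch of the path in which the bonds change, and C9-C7 is half changed at 58% of that stretch.

As for the shape of the path, the blind forecast that the path would run in one stage holds: the path has a single stage.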